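`O=[N+]([O-])c1ccc(-[c:3]2[o:5][c:6](=O)[s:4][n:1]2)cc1>>O=[C:6]=[O:5].O=[N+]([O-])c1ccc([C:3]#[N+:1][S-:4])cc1`

`O=[c:6]1[o:5][c:3](-c2ccc(Cl)cc2)[n:1][s:4]1>>O=[C:6]=[O:5].Clc1ccc([C:3]#[N+:1][S-:4])cc1`

Each of the two reactions drawn here, read from left to right, is a loss of carbon dioxide from a 1,3,4-oxathiazol-2-one to a nitrile sulfide.

Both reactions start from the same five-membered ring, which runs C3, O5, C6, S4, N1 and back to C3. C6 is a carbonyl carbon, bonded to O5 and S4 within the ring and to an oxygen outside it. Two ring bonds break, C3-O5 and S4-C6, and no bond forms between atoms that were separate in the reactant. The ring therefore comes apart into two fragments. One fragment holds C6, O5 and the carbonyl oxygen, and it is carbon dioxide in both reactions. C6-O5 rises to a double bond in that molecule. The other fragment holds C3, N1 and S4, with N1 and S4 still bonded to each other. In this nitrile sulfide C3-N1 is drawn as a triple bond, N1 bears a formal positive charge and S4 a formal negative charge. The one group that is changed is the aryl group on C3, an atom that loses a bond: the 4-nitrophenyl member carries a 4-nitrophenyl group there and the 4-chlorophenyl member a 4-chlorophenyl group. Within the aryl group, the difference lies further off from the reacting atoms, at the para position of the benzene ring, which bears a nitro group in the 4-nitrophenyl member and a chlorine atom in the 4-chlorophenyl member. The aryl group stays on C3 in the nitrile sulfide.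

Both media are asked on one set of geometries, optimised in the gas phase; which barrier is the lower is said only for gaps over 1.0 kcal/mol; either member's barrier starts from the reactant at its lowest located minimum; all barriers here are electronic energies from one level, B3LYP-D3(BJ)/def2-SVP. The 4-nitrophenyl member comes to a barrier of 35.0 kcal/mol in the gas phase, the 4-chlorophenyl member to one of 34.2 kcal/mol, a gap of 0.8 kcal/mol: too close to call. In a conductor-like polarizable continuum model of acetonitrile one finds a barrier of 34.3 kcal/mol for the 4-nitrophenyl member and of 33.1 kcal/mol for the 4-chlorophenyl member: the 4-chlorophenyl member has the lower one, by 1.2 kcal/mol. Set against the gas phase, the conductor-like model of acetonitrile moves the 4-nitrophenyl member's barrier by -0.7 kcal/mol and the 4-chlorophenyl member's by -1.1 kcal/mol; the gap, the 4-chlorophenyl member's barrier less the 4-nitrophenyl member's, goes from -0.8 kcal/mol to -1.2 kcal/mol: a move of 0.4 kcal/mol. Across 189 counted pairs of 157 reactions in this class, a gap moves by 0.5 kcal/mol in the median where a barrier moves by 1.1 kcal/mol (sizes alone), and by 1.3 kcal/mol or less in eight pairs of ten; where the gap is called in the gas phase, in 73 pairs, the order holds in the conductor-like model of acetonitrile in 51, turns in none and is too close to call in 22; the count holds this pair too. If a further pair of this class is in question, the gap in the gas phase carries over to the conductor-like model of acetonitrile as it is, within 1.3 kcal/mol in eight cases of ten; a barrier by itself moves by 1.1 kcal/mol in the median, at least twice as far as a gap (0.5 kcal/mol); these numbers are on the change of medium alone, not on how true the continuum model is. This pair's own move of the gap, 0.4 kcal/mol, lies within the 1.3 kcal/mol of eight in ten; too close to call in the gas phase, the pair's order is called in the conductor-like model of acetonitrile: the 4-chlorophenyl member has the lower barrier.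

How often such an estimate holds was counted on some computed cases of the class; for further cases it may hold less often.

B3LYP-D3(BJ)/def2-SVP puts the gas-phase barriers too low: on the same geometries ωB97M-V/def2-TZVP gives 43.5 kcal/mol for the 4-nitrophenyl member and 42.0 kcal/mol for the 4-chlorophenyl member.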